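`[CH2:4]=[O+:8][O-:3].c1cc([CH:2]=[CH2:7])co1`

C4 is a methylene carbon double-bonded to O8, which bears a positive charge, and O3, bonded to O8, bears a negative charge. C2 carries one hydrogen and a furan ring, and C7 is the methylene end of the same vinyl group: `[CH2:4]=[O+:8][O-:3].c1cc([CH:2]=[CH2:7])co1>>c1cc([C@@H:2]2[O:3][O:8][CH2:4][CH2:7]2)co1`.

The step drawn here, read from left to right, is a 1,3-dipolar cycloaddition of a carbonyl oxide to an alkene.

What is each molecule? The carbonyl oxide `C=[O+][O-]` is a chain of three heavy atoms, one carbon and two oxygens. The alkene `C=Cc1ccoc1` is a furan whose vinyl group stands on a ring carbon one atom removed from the ring oxygen. The product `c1cc([C@H]2CCOO2)co1` is a neutral molecule with two rings: the furan and a saturated five-membered ring holding two adjacent oxygen atoms.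

Which bonds change? C4-C7 forms and O3-C2 forms, and these two new bonds close the ring. C4-O8 drops to a single bond, and C7-C2 drops to a single bond. No atom leaves its partner, and the formal charges on O8 and O3 are gone on the product side.

What stands at the reacting atoms in the product? C2 bears hydrogen, the furan ring, O3 and C7, four different groups, and the drawing gives it one configuration. C4 and C7 are both methylene carbons.

A reaction energy is the difference between the separate, relaxed molecules of the two sides; the geometries come from B3LYP-D3(BJ)/def2-SVP and stay the same at both levels; all energies are electronic energies in the gas phase. From B3LYP/def2-SVP to B3LYP-D3(BJ)/def2-SVP this step's reaction energy goes from -60.5 kcal/mol to -64.9 kcal/mol: a shift of -4.4 kcal/mol. In this class, with 241 steps counted, the shift has its median at -5.2 kcal/mol; -6.5 kcal/mol to -4.5 kcal/mol holds eight of ten; this step, one of those counted, lies over that span. For a further step in this class, take 5.2 kcal/mol off its reaction energy at B3LYP/def2-SVP to estimate the one at B3LYP-D3(BJ)/def2-SVP, with a margin of 1.3 kcal/mol, as far as that span reaches from the median; such a margin covers the move from one level to the other and says nothing of the error left at the second. On this step: -60.5 kcal/mol less 5.2 kcal/mol gives -65.7 kcal/mol, against -64.9 kcal/mol at B3LYP-D3(BJ)/def2-SVP; the difference, 0.8 kcal/mol, is inside the margin; a step beyond the span's end nearer the median can still lie inside the margin, which is the span's longer side.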